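`Clc1ccc([N:3]=[N+:9]=[N-:8])cc1.C[C:7]1=[CH:1]C1`

Note to self: read the substituents off the drawing before anything else. N3 carries the para-chlorophenyl ring, while N9, the middle nitrogen, and N8, the terminal one, carry no group. C7 carries a methyl group and C1 a hydrogen, and both are tied to a ring methylene that has no bond on the list of changes.

Now the two molecules. The azide is `[N-:8]=[N+:9]=[N:3]c1ccc(Cl)cc1`: a chain of three nitrogens on a benzene ring, with the chlorine para to the chain. As drawn, N9 has the formal plus charge and N8 the formal minus charge. The other partner is `CC1=CC1`, a three-membered carbon ring holding one double bond, with a methyl group on one of the two alkene carbons. With labels they read `Clc1ccc([N:3]=[N+:9]=[N-:8])cc1` and `C[C:7]1=[CH:1]C1`.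

The whole step: `Clc1ccc([N:3]=[N+:9]=[N-:8])cc1.C[C:7]1=[CH:1]C1>>C[C@:7]12C[C@H:1]1[N:3](c1ccc(Cl)cc1)[N:9]=[N:8]2`. Two bonds form. N3-C1 forms, joining the aryl-bearing nitrogen to the hydrogen-bearing carbon, and N8-C7 forms, joining the terminal nitrogen to the methyl-bearing carbon. C1-C7 drops to a single bond, and N3-N9 drops to a single bond. At the transition state, N3, N9, N8, C7 and C1 make up a ring of five atoms.

The product is `C[C@:7]12C[C@H:1]1[N:3](c1ccc(Cl)cc1)[N:9]=[N:8]2`: a five-membered ring of three nitrogens and two carbons, fused to the three-membered carbon ring through C1 and C7. The aryl group sits on N3, now a ring nitrogen next to C1, with its chlorine still para. The methyl group sits on C7, next to N8, and the hydrogen remains on C1. The methylene bridges C1 and C7. N9 and N8 are drawn doubly bonded, and neither bears a substituent.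

52 reactions that we have computed ourselves make up a card of this reaction's class: each, as drawn, a 1,3-dipolar cycloaddition of an azide to an alkene, each with a path that joins its two ends; all of them pair an azide with a cyclopropene. A barrier counts from the separated molecules; all energies are electronic, at ωB97M-V/def2-TZVP//B3LYP-D3(BJ)/def2-SVP in the gas phase. The card's median barrier is 14.8 kcal/mol, and eight of ten of its barriers lie between 13.7 kcal/mol and 15.8 kcal/mol. With each member left out in turn, the median of the others misses its barrier by 0.9 kcal/mol on the mean and comes within two kcal/mol for 90% of them. Made without this reaction, the estimate is 14.7 kcal/mol. Calculated, the barrier is 15.7 kcal/mol. That lies at the upper edge of the span of the card's middle eight tenths. The estimate missed by 1.0 kcal/mol, too low; that is about as large as the card's mean error of 0.9 kcal/mol. At the saddle point, N3-C1 measures 2.21 Å to 2.31 Å in eight of ten of the card's reactions, 2.25 Å by the card's estimate and 2.27 Å in the calculation; N8-C7 measures 2.19 Å to 2.26 Å in eight of ten of the card's reactions, 2.23 Å by the card's estimate and 2.23 Å in the calculation. Judged by how far the bond changes have come, the transition state is early.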